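`Clc1cccc([C:9]#[N+:7][O-:3])c1.C[C:5]#[CH:1]>>C[c:5]1[c:9](-c2cccc(Cl)c2)[n:7][o:3][cH:1]1`

`Clc1cccc([C:9]#[N+:7][O-:3])c1.CO[C:5]#[CH:1]>>CO[c:5]1[c:9](-c2cccc(Cl)c2)[n:7][o:3][cH:1]1`

One class holds both reactions shown: taken from left to right as drawn, either one is a 1,3-dipolar cycloaddition of a nitrile oxide to an alkyne.

Both the methyl member and the methoxy member start from one and the same nitrile oxide: a chlorophenyl ring sits on C9, C9 is triply bonded to N7, and N7 is bonded to O3. N7 carries a positive formal charge and O3 a negative one. The other molecule on the left-hand side is an alkyne, with C5 triply bonded to C1 and a hydrogen on C1. The right-hand side of each reaction is a single neutral molecule, with C5, C9, N7, O3 and C1 closed into a five-membered ring. The right-hand side has two bonds that the left-hand side lacks: C9-C5 and O3-C1 form. As drawn, no bond breaks, and C9-N7 and C5-C1 each drop to a double bond in the ring. The one group that changes is the substituent on C5: a methyl group in the methyl member, and a methoxy group, attached through its oxygen, in the methoxy member. On the left-hand side this group sits directly on the alkyne carbon C5, an atom whose bonds change. On the right-hand side it sits on that same atom, now a ring carbon between C9 and C1.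

Only the kind of energy changes; level and medium stay B3LYP-D3(BJ)/def2-SVP and the gas phase; reactants and products keep the structures optimised at B3LYP-D3(BJ)/def2-SVP, where their harmonic frequencies are computed as well; a reaction energy is, for both members, the difference between the separate, relaxed molecules of the two sides, left-hand side subtracted from right-hand side; reaction energies are ranked with their signs, the more negative being the lower, and not ranked at 1.0 kcal/mol or less apart; in the zero-point-corrected energy each molecule's electronic energy is raised by the zero-point energy of its harmonic vibrations.

The methyl member has a reaction energy of -78.5 kcal/mol in electronic energy, the methoxy member one of -85.3 kcal/mol; the methoxy member's reaction energy is the lower of the two, by 6.8 kcal/mol.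

In the zero-point-corrected energy the reaction energy of the methyl member is -73.3 kcal/mol and that of the methoxy member -80.4 kcal/mol: a difference of 7.1 kcal/mol, and the methoxy member lies lower.

Subtracting the methyl member's reaction energy from the methoxy member's gives the energy of a formal exchange: the methoxy member's reaction forwards, the methyl member's backwards.

On going from electronic energy to the zero-point-corrected energy the reaction energy of the methyl member shifts by +5.2 kcal/mol, the one of the methoxy member by +4.9 kcal/mol; the difference was -6.8 kcal/mol and becomes -7.1 kcal/mol: a change of 0.3 kcal/mol.

From 172 reactions of this class 245 pairs were formed and counted: 0.2 kcal/mol is the median size of a difference's change, 4.8 kcal/mol that of a reaction energy's shift; in eight pairs out of ten the change is 0.4 kcal/mol or less; a lower member can be named in electronic energy in 156 pairs: in the zero-point-corrected energy the same member is lower in 152, the other in none, and the call is too close in 4; this pair was itself counted for the class.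

Looking ahead to the next pair of this class, carry the difference in electronic energy over unchanged; eight times out of ten the difference in the zero-point-corrected energy lies within 0.4 kcal/mol of that; in 152 of the 156 ranked pairs the lower member stays the same; single reaction energies are shifted at least twice as much, 4.8 kcal/mol against 0.2 kcal/mol in the median; the counts compare one setting with the other and give no verdict on the harmonic treatment.

This pair's own difference changes by 0.3 kcal/mol between the two settings, within the rule's 0.4 kcal/mol; in electronic energy as in the zero-point-corrected energy, the lower reaction energy belongs to the methoxy member.

How often such an estimate holds was counted on some computed cases of the class; for further cases it may hold less often.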